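On seeing the two structures, the forecaster thought of a ring closure in which both reacting molecules would be short of electron density. To fix the names, partner A is `[CH2:5]=[CH:3][C:2](=[CH2:7])C(F)(F)F`, which bears C2, C3, C5 and C7, and partner B is `C/[CH:4]=[CH:1]/C#N`, which bears C1 and C4. As drawn, C5-C1 forms and C7-C4 forms, and a six-membered ring results. The trifluoromethyl group sits on C2, the cyano group on C1 and a methyl group on C4.

The forecaster reasoned that the trifluoromethyl group would pull density out of one molecule and that the cyano group would do the same to the other. It reasoned that the usual pairing of a rich and a poor component would be weakened, so that the barrier should stand above that of a parent case. The forecaster argued that the methyl group on C4 would add a further cost at the carbon that must bond to C7. On geometry, the forecaster thought that the cyano group would polarise its double bond and that C4 should be the better site for bonding. It therefore expected C7-C4 to be the shorter of the two forming bonds, and it expected the methyl group to keep the difference between them moderate. The forecaster pictured both new bonds as still long and the four-carbon unit as only partly rearranged. From this the forecaster concluded that the transition state would lie midway between the two ends of the path.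

The geometry of the optimised saddle point comes first. The reacting atoms form a ring of six atoms there, in the exo arrangement. For the bond to the cyano-bearing carbon the calculation finds a C5-C1 distance of 2.40 Å at the transition state; the forecast of 2.42 Å for C5-C1 is 0.02 Å longer than the calculated value and counts as a hit. The other new bond shows a C7-C4 distance of 2.12 Å. On this second distance, the forecast of 2.18 Å for C7-C4 is 0.06 Å longer than the calculated value and counts as a hit.

The height of the saddle point needs a convention: what follows is electronic energy at ωB97M-V/def2-TZVP on geometries from B3LYP-D3(BJ)/def2-SVP in the gas phase wherever nothing else is named, with each barrier counted from the separated molecules. The climb then comes out as a 19.0 kcal/mol barrier in electronic energy above the separated molecules at ωB97M-V/def2-TZVP//B3LYP-D3(BJ)/def2-SVP in the gas phase. The blind forecast of 24.0 kcal/mol for the barrier in electronic energy above the separated molecules at ωB97M-V/def2-TZVP//B3LYP-D3(BJ)/def2-SVP in the gas phase lies 5.0 kcal/mol over the calculated value. The step ends with a reaction energy of -48.7 kcal/mol in electronic energy between the separate, relaxed molecules of the two sides at ωB97M-V/def2-TZVP//B3LYP-D3(BJ)/def2-SVP in the gas phase.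

What remains is how far the bonding has changed at the saddle point, and here by bond order is meant the Wiberg bond order in the IAO basis, by charge the IAO charge, at B3LYP-D3(BJ)/def2-SVP. In these terms C5-C1 has made 31% of its change in bond order at the transition state, and C7-C4 has made 43% of its change in bond order. The computed bond orders also say that on average the two forming bonds stand at 37% of their change in bond order. Regarding the place of the saddle point along the path, the blind forecast that the transition state would be central does not hold: the saddle point is early.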